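What does the barrier come to when this hydroxy amide gives off dihydrogen in a single step, and what carries over to a next step of the same kind?

Start with the drawing, `NC(=O)CC[CH2:5][OH:3]>>[H][H].NC(=O)CC[CH:5]=[O:3]`: the reactant is a chain of four carbons with a primary amide group at one end and a primary alcohol at the other. C5 is the alcohol carbon; it bears O3, H5, another hydrogen and a methylene group of the chain, and O3 bears H3. The amide carbon stands three bonds from C5.

What changes in this step is this: a hydrogen-hydrogen bond forms, a carbon-hydrogen bond breaks, a hydrogen-oxygen bond breaks and a carbon-oxygen single bond becomes a double bond; the class of this step holds steps that start from one molecule, taken from two public data sets and computed anew, that share one pattern of such changes with it.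

The class takes in which changing bonds share an atom and leaves out all else in a structure; in size the members go up to 9 non-hydrogen atoms.

Both hydrogens that leave come from neighbouring atoms of the one molecule: H5 from C5 and H3 from O3. C5-H5 breaks, O3-H3 breaks, and H5-H3 forms, and the pair departs as dihydrogen with no partner molecule involved. At the saddle point the reacting atoms form a ring of four atoms: C5, O3, H3 and H5. The other product is an aldehyde: C5-O3 rises to a double bond, C5 now bears one hydrogen alongside the chain, and O3 bears none.

Gas phase, electronic energies, barriers from the minimum at the reactant end of the path; the geometries come from B3LYP-D3(BJ)/def2-SVP.

Between B3LYP-D3(BJ)/def2-SVP and ωB97M-V/def2-TZVP this step's barrier moves by +1.3 kcal/mol: from 86.1 kcal/mol to 87.4 kcal/mol.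

For that change the class's median is +2.6 kcal/mol over 106 steps computed alike; eight of ten lie between +1.9 kcal/mol and +5.4 kcal/mol; this step lies under the lower end of that span.

The class's median move, +2.6 kcal/mol, is smaller than the allowance, so it is the allowance that counts; what carries over to a next step computed alike is the barrier at B3LYP-D3(BJ)/def2-SVP plus the class's median, with an allowance of 2.8 kcal/mol, as an estimate of the barrier at ωB97M-V/def2-TZVP: the sum lay that near in eight of ten or more of the steps counted.

Taken as it is, this step's barrier at B3LYP-D3(BJ)/def2-SVP misses the one at ωB97M-V/def2-TZVP by 1.3 kcal/mol; with the median added it reads 88.7 kcal/mol and misses by 1.3 kcal/mol: within the allowance; that allowance is the span's longer side from the median: a step can lie beyond the end nearer the median and within the allowance.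

The 106 steps counted include this step.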